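How does the peroxy acid get its oxygen onto this bromoalkene, and how high is the barrier for that step?

Start with the bonds that have to be made and broken in `COC(=O)[C:8](Br)=[CH2:4].C[C:10](=[O:2])[O:5][OH:1]>>COC(=O)[C@@:8]1(Br)[CH2:4][O:1]1.C[C:10]([OH:2])=[O:5]`: C4-O1, C8-O1 and H1-O2 form, while O1-H1 and O1-O5 break. Now read both sides of the arrow atom by atom. On the left, `[CH2:4]=[C:8](Br)C(=O)OC` has a carbon-carbon double bond, C4-C8, where C4 is a methylene end and C8 carries the bromine and the methyl ester group. In `C[C:10](=[O:2])[O:5][OH:1]`, C10 bears a methyl group, the carbonyl oxygen O2 and the inner peroxy oxygen O5, and O5 is joined to the outer oxygen O1, which carries H1. Four of the bonds on our list meet at O1: C4-O1, C8-O1, O1-H1 and O1-O5.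

On the right, O1 is bonded to both C4 and C8, and C4-C8 drops to a single bond. The product `COC(=O)[C@@:8]1(Br)[CH2:4][O:1]1` contains a three-membered ring. The bromine and the ester group stay where they were, and nothing changes at the carbon-bromine bond. The other product is `C[C:10](=[O:5])[OH:2]`. There the former H1 stands on O2, O5-C10 rises to a double bond and C10-O2 drops to a single bond. Every species as drawn is neutral. All these changes belong to the same step, and in its transition state the ester carbonyl group is s-cis to the reacting C4-C8 double bond. The remaining question is the height of that saddle point.

Energies are electronic, at B3LYP-D3(BJ)/def2-SVP; the barrier is counted from the complex of the two partners; each number in a solvent rests on single points at the gas-phase geometries and is set against the gas phase; 0.5 kcal/mol or less counts as about the same. For this oxygen transfer the calculation gives a barrier of 27.2 kcal/mol in the gas phase. The conductor-like model lowers the barrier by 2.0 kcal/mol in acetonitrile and lowers it by 1.1 kcal/mol in toluene. SMD lowers the barrier by 1.4 kcal/mol in acetonitrile and lowers it by 1.0 kcal/mol in toluene. For acetonitrile SMD leaves the barrier 0.6 kcal/mol above the conductor-like model's, the larger of the two gaps between the models. Charges are IAO charges. The named atoms, as drawn, are the alkene carbons C4 and C8, the peroxy oxygens O1 and O5, the carbon C10 with its carbonyl oxygen O2, and the hydrogen H1; at them C4-O1, C8-O1 and H1-O2 form, O1-H1 and O1-O5 break, C4-C8 and C10-O2 each drop to a single bond, and O5-C10 rises to a double bond. The named atoms bear about as much charge, whatever its sign, at the transition state as at the reactant end of the path. In every 100 steps computed alike whose named atoms bear about as much charge, signs aside, at the transition state, acetonitrile in the conductor-like model lowers the barrier in 51, raises it in 16 and leaves it about the same in 33: this step belongs to the 51 with the lower barrier; in SMD acetonitrile lowers this step's barrier.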